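How high is the barrier of this step, when one saddle point seems to carry several numbers?

Let us start with the structures as drawn: `C[N:9](C)C.C1C[CH2:1][C@@H:7]1[Cl:5]>>C[NH+:9](C)C.[Cl-:5].C1C[CH:1]=[CH:7]1`. The alkyl halide `[Cl:5][CH:7]1CC[CH2:1]1` is a four-membered carbon ring with one chlorine on it. Cl5 stands on C7, and the neighbouring ring carbon C1 carries H1, the hydrogen that N9 will reach. N9 belongs to the amine `C[N:9](C)C` and carries three methyl groups. Reading across the arrow, N9-H1 forms, H1-C1 breaks and C7-Cl5 breaks, while C1-C7 rises to a double bond.

The step drawn here, read from left to right, is an E2 elimination from an alkyl halide with an amine as the base.

The calculated saddle point has the anti shape: H1 and Cl5 lie on opposite sides of C1-C7.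

Before any number, consider what a forecaster expected from these structures alone. The forecaster reasoned that the amine was only a moderate base. It reasoned that the carbon-hydrogen bond at C1 had no activation and would stay strong until the chloride had largely left. Chloride should be a fair leaving group and no better. The forecaster judged that the ring would keep H1 and Cl5 short of a truly opposed dihedral and would spoil the orbital overlap. A double bond forming inside so small a ring was thought to cost extra energy along the whole path. All of this should push the barrier upward.

For the reaction energy, the forecaster reasoned that separating charge would cost energy even with the help of the polar medium. The forecaster thought that moving a proton from carbon to a tertiary amine would be uphill too. The step should therefore be clearly endothermic on the electronic surface.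

Now to the calculation. The level is ωB97M-V/def2-TZVP//B3LYP-D3(BJ)/ma-def2-SVP (with p functions on hydrogen) in a conductor-like polarizable continuum model of acetonitrile and the energies are given in electronic energy, unless something else is named; a barrier is counted from the separated molecules; the geometries were optimised in that medium too. On that footing the saddle point stands at a barrier of 29.4 kcal/mol in electronic energy above the separated molecules at ωB97M-V/def2-TZVP//B3LYP-D3(BJ)/ma-def2-SVP (with p functions on hydrogen) in a conductor-like polarizable continuum model of acetonitrile. The blind forecast of 33.0 kcal/mol for the barrier in electronic energy above the separated molecules at ωB97M-V/def2-TZVP//B3LYP-D3(BJ)/ma-def2-SVP (with p functions on hydrogen) in a conductor-like polarizable continuum model of acetonitrile lies 3.6 kcal/mol over the calculated value.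

That is one kind of energy, and we can walk on from it. Zero-point energy comes next: going from electronic energy to electronic energy with zero-point energy at B3LYP-D3(BJ)/ma-def2-SVP (with p functions on hydrogen) in a conductor-like polarizable continuum model of acetonitrile lowers the barrier, counted from the separated molecules, by 2.6 kcal/mol. Enthalpy then has a barrier of 27.3 kcal/mol in enthalpy above the separated molecules at ωB97M-V/def2-TZVP//B3LYP-D3(BJ)/ma-def2-SVP (with p functions on hydrogen) in a conductor-like polarizable continuum model of acetonitrile. Free energy brings a barrier of 35.7 kcal/mol in free energy (harmonic, 1 atm) above the separated molecules at ωB97M-V/def2-TZVP//B3LYP-D3(BJ)/ma-def2-SVP (with p functions on hydrogen) in a conductor-like polarizable continuum model of acetonitrile. The treatment of the low modes matters as well: going from electronic energy to free energy (low modes after Grimme, 1 atm) at B3LYP-D3(BJ)/ma-def2-SVP (with p functions on hydrogen) in a conductor-like polarizable continuum model of acetonitrile raises the barrier, counted from the separated molecules, by 7.8 kcal/mol.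

One choice remains. The standard state of a free energy is the reference concentration or pressure at which each dissolved species is counted. Changing that reference in the harmonic treatment leads to a barrier of 33.8 kcal/mol in free energy (harmonic, 1 M) above the separated molecules at ωB97M-V/def2-TZVP//B3LYP-D3(BJ)/ma-def2-SVP (with p functions on hydrogen) in a conductor-like polarizable continuum model of acetonitrile. The low-mode treatment at that reference stands at a barrier of 35.3 kcal/mol in free energy (low modes after Grimme, 1 M) above the separated molecules at ωB97M-V/def2-TZVP//B3LYP-D3(BJ)/ma-def2-SVP (with p functions on hydrogen) in a conductor-like polarizable continuum model of acetonitrile.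

Where does the step lead? The path itself has a reaction energy of 1.6 kcal/mol in electronic energy between the minima at the two ends of the path at ωB97M-V/def2-TZVP//B3LYP-D3(BJ)/ma-def2-SVP (with p functions on hydrogen) in a conductor-like polarizable continuum model of acetonitrile. The same path also carries a reaction energy of -6.0 kcal/mol in electronic energy between the minima at the two ends of the path at B3LYP-D3(BJ)/ma-def2-SVP (with p functions on hydrogen) in a conductor-like polarizable continuum model of acetonitrile. The separated molecules show a reaction energy of 5.6 kcal/mol in electronic energy between the separate, relaxed molecules of the two sides at ωB97M-V/def2-TZVP//B3LYP-D3(BJ)/ma-def2-SVP (with p functions on hydrogen) in a conductor-like polarizable continuum model of acetonitrile. The blind forecast of 11.0 kcal/mol for the reaction energy in electronic energy between the separate, relaxed molecules of the two sides at ωB97M-V/def2-TZVP//B3LYP-D3(BJ)/ma-def2-SVP (with p functions on hydrogen) in a conductor-like polarizable continuum model of acetonitrile lies 5.4 kcal/mol over the calculated value.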